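`C[C:4]#[N+:5][O-:9].CC/[CH:2]=[CH:3]/[N+](=O)[O-]>>CC[C@@H:2]1[C:4](C)=[N:5][O:9][C@H:3]1[N+](=O)[O-]`

`C[C:4]#[N+:5][O-:9].CO/[CH:2]=[CH:3]/[N+](=O)[O-]>>CO[C@H:2]1[C:4](C)=[N:5][O:9][C@@H:3]1[N+](=O)[O-]`

The pair shown is made of two reactions of a single class: from left to right as drawn, a 1,3-dipolar cycloaddition of a nitrile oxide to an alkene each time.

The ethyl member and the methoxy member share the same nitrile oxide on the left-hand side: C4 carries a methyl group and is triple-bonded to N5, and N5 bears O9, with a positive formal charge drawn on N5 and a negative one on O9. The second left-hand molecule in each member is an alkene with a C2-C3 double bond and a nitro group on C3. The right-hand side of each member is one molecule, a five-membered ring of C2, C3, O9, N5 and C4, drawn with no formal charge on N5 or O9. Two bonds form in each reaction: C4-C2 and O9-C3. No link between two atoms is gone from the right-hand side. C2-C3 drops to a single bond, and C4-N5 is drawn as a double bond on the right-hand side. The one group that is changed stands on C2: an ethyl group joined through carbon in the ethyl member, a methoxy group joined through oxygen in the methoxy member. On the left-hand side it sits on an alkene carbon, itself an atom whose bonds change. On the right-hand side it sits on the ring carbon that carries the new bond to C4, next to C3.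

Neither the kind of energy nor the medium changes: each number is an electronic reaction energy in the gas phase; a difference of 1.0 kcal/mol or less is too close to call; above that, the lower reaction energy is the more negative or less positive one; structures are not part of the comparison: reactants and products are those optimised at B3LYP-D3(BJ)/def2-SVP for both levels; a reaction energy is, for both members, the difference between the separate, relaxed molecules of the two sides, left-hand side subtracted from right-hand side.

At B3LYP-D3(BJ)/def2-SVP, -41.6 kcal/mol is computed as the reaction energy of the ethyl member, -34.3 kcal/mol as that of the methoxy member; the difference comes to 7.3 kcal/mol, and the lower value belongs to the ethyl member.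

Taken at ωB97M-V/def2-TZVP, the reaction energy is -49.0 kcal/mol in the ethyl member's case and -43.0 kcal/mol in the methoxy member's: a difference of 6.0 kcal/mol, and the ethyl member lies lower.

The methoxy member's reaction energy less the ethyl member's equals the energy of an exchange on paper, in which the methoxy member's reaction runs forwards and the ethyl member's backwards.

The shifts from B3LYP-D3(BJ)/def2-SVP to ωB97M-V/def2-TZVP are -7.4 kcal/mol (the ethyl member) and -8.7 kcal/mol (the methoxy member); that takes the difference from +7.3 kcal/mol to +6.0 kcal/mol: a change of 1.3 kcal/mol.

For 865 pairs from 961 reactions of the class, this change of level shifts a reaction energy by 7.1 kcal/mol and the difference within a pair by 0.5 kcal/mol, median sizes; in eight pairs out of ten the difference changes by at most 1.1 kcal/mol; 624 pairs can be ranked at B3LYP-D3(BJ)/def2-SVP, and at ωB97M-V/def2-TZVP the ranking is unchanged in 542, reversed in none and lost, as too close, in 82; that count includes this pair.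

If a further pair from the class is to be judged, take the difference as it stands at B3LYP-D3(BJ)/def2-SVP and use that value at ωB97M-V/def2-TZVP: eight pairs out of ten stay within 1.1 kcal/mol; the ranking is kept in 542 of 624 ranked pairs; one reaction energy alone shifts by 7.1 kcal/mol in the median, at least double the 0.5 kcal/mol of a difference; what is measured is the change of level, not the error of either level.

Held against that rule, this pair's difference changes by 1.3 kcal/mol, outside the rule's 1.1 kcal/mol; the ethyl member stays the lower member, at B3LYP-D3(BJ)/def2-SVP and at ωB97M-V/def2-TZVP.

How often such an estimate holds was counted on some computed cases of the class; for further cases it may hold less often.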